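`CC[S@:1](=O)C(F)F.C1CC1[C:4](=[O:7])[O:3][OH:5]`

Four bonds have to change on this board: S1-O5 has to form, H5-O7 has to form, O5-H5 has to break and O5-O3 has to break, in the reaction `CC[S@:1](=O)C(F)F.C1CC1[C:4](=[O:7])[O:3][OH:5]>>CC[S@:1](=O)(C(F)F)=[O:5].C1CC1[C:4]([OH:7])=[O:3]`. Let us read the structures slowly. On the left we have `CC[S@:1](=O)C(F)F`, where S1 carries an ethyl group, a difluoromethyl group and one oxygen. Beside it stands `C1CC1[C:4](=[O:7])[O:3][OH:5]`, with a three-membered carbon ring on C4, O7 doubly bonded to C4, and the chain of O3, O5 and H5 running off C4. On the right, `CC[S@:1](=O)(C(F)F)=[O:5]` has a second oxygen on S1, and that oxygen is O5. Next to it is `C1CC1[C:4]([OH:7])=[O:3]`, where the former H5 sits on O7 and O3 stays on C4. Comparing the two sides, O3-C4 rises to a double bond and C4-O7 drops to a single bond. So O5 passes to S1, and H5 passes from O5 to O7.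

The step drawn here, read from left to right, is an oxidation of a sulfoxide to a sulfone by a peracid. The barrier is computed for the neutral sulfoxide and the neutral peracid in the gas phase, so it gives no rate, and this step alone does not show how a sulfoxide compares with its sulfide.

With both sides on the board, we walk the path from the reactant end. Unless something else is named, barriers are counted from the complex of the two partners and given in electronic energy, in the gas phase, at B3LYP-D3(BJ)/def2-SVP. Charges are IAO charges and bond orders are Wiberg bond orders in the IAO basis. Our eyes go to O5 and its two neighbours in the changing bonds, O3 and S1. At 24% of the stretch of the path in which the bonds change, the electronic energy at B3LYP-D3(BJ)/def2-SVP in the gas phase is 14.4 kcal/mol above the complex of the two partners, with S1-O5 at 2.25 Å (bond order 0.18), H5-O7 at 1.66 Å (0.13), O5-H5 at 1.00 Å (0.72), O5-O3 at 1.60 Å (0.76).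

Next, the top of the climb. Where does the transition state lie? The transition state lies at 45% of the stretch of the path in which the bonds change. The climb to it comes out as a barrier of 17.9 kcal/mol in electronic energy above the complex of the two partners at B3LYP-D3(BJ)/def2-SVP in the gas phase. Right beside it we place a barrier of 26.5 kcal/mol in electronic energy above the complex of the two partners at ωB97M-V/def2-TZVP//B3LYP-D3(BJ)/def2-SVP in the gas phase. How far have the four bonds moved at that saddle point? At the transition state the four forming and breaking bonds stand, on average, at 27% of their change in bond order; under 40% counts as early and over 60% as late, so it is early; the per cent of the stretch measures something else, the place on the way. Which has come further there, O5-O3 or S1-O5? At the transition state, O5-O3 is further along than S1-O5. And how does O5-O3 stand against the two bonds at H5? O5-O3 is further along than H5-O7 at the transition state, and O5-O3 is further along than O5-H5 at the transition state.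

We move on along the path and watch H5 between O5 and O7. At 50% of the stretch of the path in which the bonds change, the electronic energy at B3LYP-D3(BJ)/def2-SVP in the gas phase is 17.7 kcal/mol above the complex of the two partners, with S1-O5 at 2.01 Å (bond order 0.42), H5-O7 at 1.59 Å (0.17), O5-H5 at 1.02 Å (0.69), O5-O3 at 1.86 Å (0.45). The path goes on beyond the point at 50% of that stretch: the energy there is still 73.6 kcal/mol above the minimum at the product end of the path. For the step we write down a reaction energy that comes to -55.9 kcal/mol in electronic energy between the minima at the two ends of the path at B3LYP-D3(BJ)/def2-SVP in the gas phase.

Do the bonds change together or one after the other? Along the path O5-O3 changes before S1-O5, along the path O5-O3 changes before H5-O7, and along the path O5-O3 changes before O5-H5. And what of H5, passing from O5 to O7? Along the path H5-O7 and O5-H5 change together. Along the path the bonds change in one stage. Oxidised sulfur needs a larger basis than def2-SVP. This step's reaction energy is better taken from ωB97M-V/def2-TZVP, which on the same geometries gives -71.4 kcal/mol.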